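Which bonds change in this step, and what can I take from its barrier?

The ring of atoms in which the bonds change comes from this reaction, `[H]/[N:9]=[CH:5]/C(O)[C:1](N)([OH:4])[C:3](=C)O>>C=[C:3](O)[CH:5](C(O)[C:1](N)=[O:4])[NH2:9]`, and at the saddle point it holds six atoms: C1, C3, C5, N9, H4 and O4. The steps classed with this one are steps that start from one molecule, taken from a public data set and computed anew; they share one pattern of bonds with it: a carbon-carbon bond forms, a hydrogen-nitrogen bond forms, a carbon-carbon bond breaks, a hydrogen-oxygen bond breaks, a carbon-oxygen single bond becomes a double bond and a carbon-nitrogen double bond becomes a single bond. Of a structure only the changing bonds, and which of them have an atom in common, decide on membership; 10 non-hydrogen atoms is the largest member's size.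

The reactant is an open chain. C5 is an imine carbon with one hydrogen, double-bonded to N9, and N9 carries a hydrogen of its own. On its other side C5 is joined to a carbon with a hydroxyl group, and this carbon, which lies outside the six reacting atoms, is joined to C1. C1 bears an amino group, the hydroxyl group made of O4 and H4, and C3. C3 is an enol carbon, with a hydroxyl group of its own and a double bond to a methylene end.

The carbon skeleton changes at C3: C1-C3 breaks and C5-C3 forms. C5 now bears C3, N9, its hydrogen and the hydroxyl-bearing carbon, and it has no double bond left. H4 is the hydrogen that changes partners: O4-H4 breaks and N9-H4 forms, and N9 now bears two hydrogens as an amino group on C5. C5-N9 drops to a single bond. C1-O4 rises to a double bond, and C1, with O4, its amino group and the hydroxyl-bearing carbon, is now an amide carbon.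

Measured from the minimum at the reactant end of the path, the two barriers share one level, B3LYP-D3(BJ)/def2-SVP in the gas phase, which also gave geometries and harmonic frequencies; in this class one molecule passes through the saddle point. The zero-point energy is the vibrational energy left at absolute zero; the saddle point's share less the starting point's is added to the electronic barrier. This step's barrier: 52.0 kcal/mol in electronic energy, 49.5 kcal/mol with zero-point energy; the correction is -2.5 kcal/mol. Over 30 counted steps of the class: a median correction of -3.0 kcal/mol, -4.1 kcal/mol to -2.1 kcal/mol for four in five; this step's correction lies inside that range. On a further step of the class take 3.0 kcal/mol off the electronic barrier and keep a margin of 1.1 kcal/mol: that held in at least four of five counted steps. Tried on this step: 52.0 kcal/mol with 3.0 kcal/mol taken off comes to 49.0 kcal/mol; the calculation gives 49.5 kcal/mol: 0.5 kcal/mol off, inside the margin.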